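Carbonyl groups stand directly beside both reacting carbons in the reaction as drawn, `[N-:2]=[N+:3]=[O:7].C=CCN1C(=O)[CH:4]=[CH:1]C1=O>>C=CCN1C(=O)[C@H:4]2[O:7][N:3]=[N:2][C@H:1]2C1=O`. The step drawn here, read from left to right, is a 1,3-dipolar cycloaddition of nitrous oxide to an alkene. Nitrous oxide is drawn as an unbranched chain of three atoms with N3 at its centre. The terminal nitrogen N2 carries the formal negative charge, N3 carries the formal positive charge, and the terminal oxygen O7 is joined to N3 by a double bond. The alkene is a five-membered cyclic imide, whose ring consists of one nitrogen, two carbonyl carbons and the two alkene carbons C4 and C1. These two carbons are joined by a double bond, and each bears one hydrogen and one carbonyl carbon. The imide nitrogen lies between the two carbonyl carbons and carries an allyl group. The terminal double bond of that group is a second alkene unit in the molecule, and the reaction as drawn leaves it untouched. Two bonds form: O7-C4 and N2-C1, which join the two ends of the chain to the two alkene carbons. C4-C1 drops to a single bond, and O7-N3 drops to a single bond. No atom leaves either molecule, and the formal charges on N2 and N3 are absent from the neutral product. New in the product is a ring running through C4, O7, N3, N2 and C1, fused to the imide ring along C4-C1, with a double bond drawn between N2 and N3. C4 now bears O7, and C1 now bears N2, each alongside its hydrogen and its carbonyl carbon. Geometries from B3LYP-D3(BJ)/def2-SVP; on them electronic energies in the gas phase, barriers from the separated molecules. At B3LYP-D3(BJ)/def2-SVP this step's barrier is 24.4 kcal/mol, at B3LYP-D3(BJ)/def2-TZVP 27.7 kcal/mol: a move by +3.3 kcal/mol. Over 75 steps of the class, computed alike, that change has a median of +3.5 kcal/mol; its middle eight tenths run from +3.0 kcal/mol to +4.0 kcal/mol: this step lies inside that span. What to allow for on a next step of this class computed alike: 0.5 kcal/mol around the barrier at B3LYP-D3(BJ)/def2-SVP with the class's median added, as in eight of ten or more of these steps. This step's own sum, 27.9 kcal/mol, misses its barrier at B3LYP-D3(BJ)/def2-TZVP by 0.2 kcal/mol: within the allowance.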